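Let us start from what is drawn on the board. On the left stands `[O-:4][N+:8]1=[CH:3]CCC1`, a five-membered ring in which N8 bears the oxygen O4 and a double bond to C3; C3 carries one hydrogen, and the other three ring atoms are methylene groups. Beside it stands `[CH2:9]=[C:2](C)C=O`: C2 carries a methyl group and a formyl group, and a double bond joins it to C9, a methylene end. The whole step reads `C1C[N+:8]([O-:4])=[CH:3]C1.C[C:2](C=O)=[CH2:9]>>C[C@:2]1(C=O)[O:4][N:8]2CCC[C@@H:3]2[CH2:9]1`. The step drawn here, read from left to right, is a 1,3-dipolar cycloaddition of a nitrone to an alkene.

Two bonds form, C3-C9 and O4-C2. The atoms O4, N8, C3, C9 and C2 then make up a new ring of five, and it shares N8 and C3 with the old ring, so the product is bicyclic. C3-N8 drops to a single bond, and C9-C2 drops to a single bond. C2 ends up with four different groups, and so does C3. At the transition state we follow, the reacting atoms form a ring of five atoms; it is the exo form, with the formyl group as the reference group, and s-cis at the carbonyl group on C2.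

Two things stay open for us: where the transition state lies, and how the two new bonds share out their change. We agree on our terms now. Charges are IAO charges and bond orders are Wiberg bond orders in the IAO basis. The level is B3LYP-D3(BJ)/def2-SVP in the gas phase, the energies are given in electronic energy and a barrier is counted from the complex of the two partners, unless something else is named.

We put our eyes on C3 and C9, and on O4 and C2, and walk along the path from the reactant end. 26% of the way along the stretch of the path in which the bonds change, the electronic energy at B3LYP-D3(BJ)/def2-SVP in the gas phase lies 10.8 kcal/mol above the complex of the two partners; C3-C9 measures 2.28 Å (bond order 0.22), O4-C2 measures 2.42 Å (0.12).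

Where does the transition state lie? The transition state is reached at 43% of the stretch of the path in which the bonds change. Early or late is judged here by the bond orders: on average the two forming bonds have come 38% of their way at the transition state (early under 40%, late over 60%), which makes it early; the place on the way, in per cent of the stretch, is a second measure.

How high is it? The calculation gives a 14.2 kcal/mol barrier in electronic energy above the complex of the two partners at B3LYP-D3(BJ)/def2-SVP in the gas phase. Beside it we write an 18.1 kcal/mol barrier in electronic energy above the complex of the two partners at ωB97M-V/def2-TZVP//B3LYP-D3(BJ)/def2-SVP in the gas phase.

The path runs in one stage. Do C3-C9 and O4-C2 change together, or one after the other? Along the path O4-C2 lags behind C3-C9. Where does each reach the middle of its change? C3-C9 reaches half of its change at 43% of the stretch of the path in which the bonds change, and O4-C2 reaches half of its change at 66% of that stretch.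

Then our eyes go back to C3-C9 and O4-C2. 96% of the way along the stretch of the path in which the bonds change, the electronic energy at B3LYP-D3(BJ)/def2-SVP in the gas phase lies 9.1 kcal/mol below the complex of the two partners; C3-C9 measures 1.56 Å (bond order 0.96), O4-C2 measures 1.60 Å (0.82). The point at 96% of that stretch is not the path's end: its energy stands 5.6 kcal/mol above the minimum at the product end of the path. For the whole step the calculation finds a reaction energy of -14.7 kcal/mol in electronic energy between the minima at the two ends of the path at B3LYP-D3(BJ)/def2-SVP in the gas phase.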